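Start with what sits on the reacting atoms in `c1ccc([C:4]([CH:3]=[C:10]=[O:8])=[O:1])cc1.FC(F)[CH:6]=[O:7]>>FC(F)[C@@H:6]1[O:1][C:4](c2ccccc2)=[CH:3][C:10](=[O:8])[O:7]1`. In the ketene, C4 carries a phenyl ring and the ketone oxygen O1, C3 next to it carries one hydrogen, and C10 is the ketene carbon with O8 on it. In the aldehyde, C6 carries one hydrogen and a difluoromethyl group, and it is double-bonded to O7. Two bonds form, O1-C6 and C10-O7. O1-C4 drops to a single bond. C6-O7 drops to a single bond. C3-C10 drops to a single bond, and C4-C3 rises to a double bond.

As drawn, from left to right, this step is a [4+2] cycloaddition of an alpha-oxoketene with a carbonyl compound to a 1,3-dioxin-4-one.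

The forecaster reasoned that C10 would be strongly electrophilic and that O7 would be a good nucleophile toward it. It reasoned that the difluoromethyl group would make C6 more electrophilic. It judged O1 a poor nucleophile, and it expected the phenyl conjugation to be partly disrupted. It thought both points should push the barrier up. The forecaster reasoned that a cumulated ketene and an aldehyde double bond would give way to two single carbon-oxygen bonds, a stable ester-type carbonyl and an enol ether. It expected such a conversion to be downhill.

What follows is electronic energy at ωB97M-V/def2-TZVP on geometries from B3LYP-D3(BJ)/def2-SVP in the gas phase wherever nothing else is named, with each barrier counted from the separated molecules. The calculation arrives at a 2.0 kcal/mol barrier in electronic energy above the separated molecules at ωB97M-V/def2-TZVP//B3LYP-D3(BJ)/def2-SVP in the gas phase. The blind forecast of 12.0 kcal/mol for the barrier in electronic energy above the separated molecules at ωB97M-V/def2-TZVP//B3LYP-D3(BJ)/def2-SVP in the gas phase was 10.0 kcal/mol too high.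

Zero-point energy is the vibrational energy that a molecule keeps even at absolute zero. With that term included, the step has a 3.6 kcal/mol barrier in electronic energy with zero-point energy above the separated molecules at ωB97M-V/def2-TZVP//B3LYP-D3(BJ)/def2-SVP in the gas phase. Enthalpy gives a 3.0 kcal/mol barrier in enthalpy above the separated molecules at ωB97M-V/def2-TZVP//B3LYP-D3(BJ)/def2-SVP in the gas phase. Going from electronic energy to free energy (harmonic, 1 atm) at B3LYP-D3(BJ)/def2-SVP in the gas phase raises the barrier, counted from the separated molecules, by 14.8 kcal/mol. That leaves the step with a 16.8 kcal/mol barrier in free energy (harmonic, 1 atm) above the separated molecules at ωB97M-V/def2-TZVP//B3LYP-D3(BJ)/def2-SVP in the gas phase. Handling the low modes after Grimme gives a 17.6 kcal/mol barrier in free energy (low modes after Grimme, 1 atm) above the separated molecules at ωB97M-V/def2-TZVP//B3LYP-D3(BJ)/def2-SVP in the gas phase. The standard state comes next, and the harmonic treatment stands at a 14.9 kcal/mol barrier in free energy (harmonic, 1 M) above the separated molecules at ωB97M-V/def2-TZVP//B3LYP-D3(BJ)/def2-SVP in the gas phase. The Grimme treatment stands at a 15.7 kcal/mol barrier in free energy (low modes after Grimme, 1 M) above the separated molecules at ωB97M-V/def2-TZVP//B3LYP-D3(BJ)/def2-SVP in the gas phase.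

Now for where the step leads. The path ends with a -28.4 kcal/mol reaction energy in electronic energy between the minima at the two ends of the path at ωB97M-V/def2-TZVP//B3LYP-D3(BJ)/def2-SVP in the gas phase. The geometry calculation shows a -28.3 kcal/mol reaction energy in electronic energy between the minima at the two ends of the path at B3LYP-D3(BJ)/def2-SVP in the gas phase. The full reaction has a -34.5 kcal/mol reaction energy in electronic energy between the separate, relaxed molecules of the two sides at ωB97M-V/def2-TZVP//B3LYP-D3(BJ)/def2-SVP in the gas phase. The blind forecast of -28.0 kcal/mol for the reaction energy in electronic energy between the separate, relaxed molecules of the two sides at ωB97M-V/def2-TZVP//B3LYP-D3(BJ)/def2-SVP in the gas phase was 6.5 kcal/mol too high.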